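One group changes, and nothing else. The propyl member is `CCCC1(C(C)=O)C=CC=C1`, and the (methoxycarbonyl)methyl member is `COC(=O)CC1(C(C)=O)C=CC=C1`. Both are five-membered rings with two ring double bonds and one saturated carbon. That carbon carries the acetyl group and the varied group.

I write out the step for the propyl member: `CCC[C@@:2]1([C:3](C)=O)[CH:6]=[CH:1][CH:5]=[CH:8]1>>CCC[C:2]1=[CH:8][CH:5]=[CH:1][C@H:6]1[C:3](C)=O`. Now I read the labels. C3 is the carbonyl carbon of the acetyl group. It sits on C2 at the start and on C6 at the end. C2 and C6 are neighbours in the ring. C3-C6 forms. C3-C2 breaks. Around the ring, C6-C1 and C5-C8 drop to single bonds, while C2-C8 and C1-C5 rise to double bonds. All of that belongs to one step. The (methoxycarbonyl)methyl member runs through the same step with the same labels.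

Where does the varied group sit? On C2 itself, directly on an atom that gives up a bond. It stays on C2 throughout. Two questions, then. What does the swap do to the barrier? And what happens at C2 and C6 at the transition state?

The barrier comes next. What follows is electronic energy at ωB97M-V/def2-TZVP on geometries from B3LYP-D3(BJ)/def2-SVP in the gas phase wherever nothing else is named, with each barrier counted from the reactant at its lowest located minimum. In the calculation, going from the (methoxycarbonyl)methyl member to the propyl member lowers the barrier in electronic energy above the reactant at its lowest located minimum at ωB97M-V/def2-TZVP//B3LYP-D3(BJ)/def2-SVP in the gas phase by 1.4 kcal/mol, from 23.0 kcal/mol to 21.6 kcal/mol.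

Now the transition state. By bond order is meant the Wiberg bond order in the IAO basis, by charge the IAO charge, at B3LYP-D3(BJ)/def2-SVP. The group stands on C2. The bond to ask about next is C3-C2, with C3-C6 as its partner. How long is each in the propyl member? C3-C6 at the transition state of the propyl member, 1.92 Å, and C3-C2, 1.92 Å, are about the same. I ask the same for the (methoxycarbonyl)methyl member. C3-C6 at the transition state of the (methoxycarbonyl)methyl member, 1.92 Å, and C3-C2, 1.93 Å, are about the same.

I set the two saddle points side by side, distances and charges on the three atoms at the centre of the shift. In the optimised structures, the two members are about the same in the C3-C6 distance, the C3-C2 distance, the charge on C3, the charge on C2 and the charge on C6, all at the transition state. Where does each saddle point stand on its path? The transition state is central in both members.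

Each step ends at its own product, with C2-C8 and C1-C5 drawn as double bonds. I compare the two ends: the reaction energy in electronic energy between the separate, relaxed molecules of the two sides at ωB97M-V/def2-TZVP//B3LYP-D3(BJ)/def2-SVP in the gas phase for the propyl member, -2.8 kcal/mol, is lower than that for the (methoxycarbonyl)methyl member, -0.5 kcal/mol.

One check remains: the two barriers again, at the level used for the geometries. The calculation has it that the barrier in electronic energy above the reactant at its lowest located minimum at B3LYP-D3(BJ)/def2-SVP in the gas phase for the (methoxycarbonyl)methyl member, 20.3 kcal/mol, is higher than that for the propyl member, 18.8 kcal/mol.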